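`C[C:4](=O)[O:3]/[C:5](C)=[N:8]/c1ccc(Cl)cc1`

Read as drawn, an acetyl group sits on O3 and a chlorine-bearing aryl group sits on N8: `C[C:4](=O)[O:3]/[C:5](C)=[N:8]/c1ccc(Cl)cc1>>C[C:4](=O)[N:8](c1ccc(Cl)cc1)[C:5](C)=[O:3]`. The step drawn here, read from left to right, is a Mumm rearrangement. The reactant `C[C:4](=O)[O:3]/[C:5](C)=[N:8]/c1ccc(Cl)cc1` holds the four reacting atoms as an open chain, running C4, O3, C5, N8. C4 is the carbonyl carbon of the acetyl group: it bears a methyl group and a doubly bonded oxygen, and its third bond runs to O3. O3 is a bridging oxygen, singly bonded to both C4 and C5. C5 bears a second methyl group and is doubly bonded to N8. Besides that double bond, N8 carries one substituent, a phenyl ring with chlorine para to the nitrogen. None of the four reacting atoms bears a hydrogen. Reactant and product are isomers, and neither carries a formal charge. Four bonds change between the two structures. N8-C4 forms and O3-C4 breaks. C5-O3 rises to a double bond, and C5-N8 drops to a single bond. C4 keeps its methyl group and its doubly bonded oxygen throughout, and C5 keeps its methyl group. New in the product `C[C:4](=O)[N:8]([C:5](C)=[O:3])c1ccc(Cl)cc1` is the N8-C4 bond: N8 now bears the aryl ring and two carbonyl carbons, C4 and C5, and O3 is a carbonyl oxygen on C5 alone. Geometries from B3LYP-D3(BJ)/def2-SVP; on them electronic energies in the gas phase, barriers from the reactant at its lowest located minimum. This step's barrier is 17.8 kcal/mol at B3LYP-D3(BJ)/def2-SVP and 17.9 kcal/mol at B3LYP-D3(BJ)/def2-TZVP: it moves by +0.1 kcal/mol. For that change the class's median is -0.1 kcal/mol over 110 steps computed alike; eight of ten lie between -0.6 kcal/mol and +0.5 kcal/mol; this step lies inside that span. Between B3LYP-D3(BJ)/def2-SVP and B3LYP-D3(BJ)/def2-TZVP the class's median move is small, -0.1 kcal/mol: on a next step of this class computed alike it is the allowance that counts: 0.6 kcal/mol around the barrier at B3LYP-D3(BJ)/def2-SVP with the median added, as in eight of ten or more of these steps. For this step the sum is 17.7 kcal/mol and the barrier at B3LYP-D3(BJ)/def2-TZVP 17.9 kcal/mol: 0.2 kcal/mol apart, within the allowance; taken as it is, the barrier at B3LYP-D3(BJ)/def2-SVP misses that at B3LYP-D3(BJ)/def2-TZVP by 0.1 kcal/mol; this step is one of the 110 steps counted.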